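Notes to self, starting with what hangs on what. In the diene `Cl/[CH:1]=[CH:5]/[CH:2]=[CH2:8]` the chlorine sits on C1, one end of the four-carbon chain, and C1 also carries one hydrogen. The other end, C8, is a plain methylene end with no substituent. Between the two ends lie C5 and C2, each with one hydrogen: C5 is the neighbour of the chlorine-bearing carbon, C2 the neighbour of the methylene end. The partner is the aldehyde `C1CC1[CH:4]=[O:9]`. Its carbonyl carbon is C4 and its oxygen is O9. C4 carries one hydrogen and a cyclopropyl group, so a three-membered carbon ring stands directly on a reacting atom. O9 has no substituent.

The whole change as drawn is `Cl/[CH:1]=[CH:5]/[CH:2]=[CH2:8].C1CC1[CH:4]=[O:9]>>Cl[C@H:1]1[CH:5]=[CH:2][CH2:8][O:9][C@H:4]1C1CC1`. Two bonds form and none breaks. C1-C4 forms, joining the chlorine-bearing carbon to the aldehyde carbon, and C8-O9 forms, joining the methylene end to the aldehyde oxygen. In the same step C1-C5 drops to a single bond, C2-C8 drops to a single bond, C4-O9 drops to a single bond, and C5-C2 rises to a double bond. At the transition state the reacting atoms form a ring of six atoms, and the approach is endo.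

The product is `Cl[C@H:1]1[CH:5]=[CH:2][CH2:8][O:9][C@H:4]1C1CC1`. Its new ring has six members, five carbons and one oxygen. The chlorine stays on C1 and the cyclopropyl group stays on C4, so these two groups end up on neighbouring ring carbons, each of which keeps one hydrogen and is drawn as a stereocentre. The three-membered ring comes through intact. O9 is now a ring oxygen between C4 and C8, and C8 has become a ring methylene. The ring's one carbon-carbon double bond stands beside the chlorine-bearing carbon.

33 reactions that we have computed ourselves make up a card of this reaction's class: each, as drawn, a hetero-Diels-Alder reaction of a diene with a heterodienophile, each with a path that joins its two ends; all of them are computed here along the path that takes the endo approach, and pair butadiene or a 1-substituted open-chain diene with an aliphatic aldehyde. At ωB97M-V/def2-TZVP//B3LYP-D3(BJ)/def2-SVP in the gas phase, all energies are electronic; a barrier counts from the separated molecules. Eight of ten barriers of the card lie between 22.6 kcal/mol and 29.4 kcal/mol; the median is 26.2 kcal/mol. With each member left out in turn, the median of the others misses its barrier by 2.4 kcal/mol on the mean and comes within two kcal/mol for 55% of them. Left out in its turn, this reaction is given 26.1 kcal/mol. Calculated, the barrier is 27.5 kcal/mol. This barrier lies inside the span in which eight of ten of the card's barriers lie. At 1.4 kcal/mol too low, the estimate's miss is smaller than the card's mean error of 2.4 kcal/mol. At the saddle point, C1-C4: between 1.99 Å and 2.15 Å in eight of ten of the card's reactions, 2.06 Å by the card's estimate, 2.08 Å in the calculation; C8-O9: between 1.87 Å and 2.05 Å in eight of ten of the card's reactions, 1.98 Å by the card's estimate, 1.96 Å in the calculation. As judged by how far its bonds have changed, the saddle point is central.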